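As drawn, the nitrone `C/[N+:8]([O-:4])=[CH:1]/c1ccc(Cl)cc1` bears a methyl group on N8 and a chlorophenyl group on C1, and O4 is attached to N8. The alkyne `COC[C:5]#[CH:6]` is terminal: C5 bears a methoxymethyl group and C6 bears a hydrogen. C1 and O4 are the two ends of the nitrone that can take up the alkyne carbons, and there are two ways to pair them.

Pairing C1 with C5 and O4 with C6 gives the substituted carbon at carbon path, `C/[N+:8]([O-:4])=[CH:1]/c1ccc(Cl)cc1.COC[C:5]#[CH:6]>>COC[C:5]1=[CH:6][O:4][N:8](C)[C@@H:1]1c1ccc(Cl)cc1`, in which C1-C5 and O4-C6 form. Pairing C1 with C6 and O4 with C5 gives the substituted carbon at oxygen path, `C/[N+:8]([O-:4])=[CH:1]/c1ccc(Cl)cc1.COC[C:5]#[CH:6]>>COC[C:5]1=[CH:6][C@@H:1](c2ccc(Cl)cc2)[N:8](C)[O:4]1`, in which C1-C6 and O4-C5 form. Either way two bonds form and a five-membered ring closes, with N8 and O4 as ring neighbours. C1-N8 drops to a single bond, and C5-C6 ends as the double bond of the ring. In one product the methoxymethyl group stands on the ring carbon bonded to C1, and in the other it stands on the ring carbon bonded to O4.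

The forecaster reasoned that the largest lobe of the filled nitrone orbital sat on C1 (a mistake, since in a nitrone it sits on the oxygen) and that the largest lobe of the empty alkyne orbital sat on C6. On that premise, the pairing should favour forming C1-C6, with O4 then reaching C5. The forecaster argued that forming C1-C5 would press the methoxymethyl group against the carbon bearing the aryl group. That group should cost much less next to the small oxygen end. The forecaster expected that the substituted carbon at oxygen path would have the lower barrier.

Energies enter here: energies are given in electronic energy at ωB97M-V/def2-TZVP//B3LYP-D3(BJ)/def2-SVP in the gas phase and a barrier is counted from the separated molecules, unless something else is named. The blind forecast that the substituted carbon at oxygen path would have the lower barrier does not hold: the barrier in electronic energy above the separated molecules at ωB97M-V/def2-TZVP//B3LYP-D3(BJ)/def2-SVP in the gas phase on the substituted carbon at carbon path, 12.5 kcal/mol, and that on the substituted carbon at oxygen path, 13.3 kcal/mol, are about the same.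

The two saddle points come next. In each of them the reacting atoms form a ring of five atoms. One optimised structure shows 2.21 Å for C1-C5 and 2.02 Å for O4-C6 at the transition state of the substituted carbon at carbon path, and the other shows 2.17 Å for C1-C6 and 2.09 Å for O4-C5 at the transition state of the substituted carbon at oxygen path.

Turning to the energy between the paths, the barrier in electronic energy above the separated molecules at ωB97M-V/def2-TZVP//B3LYP-D3(BJ)/def2-SVP in the gas phase of the substituted carbon at oxygen path and that of the substituted carbon at carbon path lie 0.8 kcal/mol apart, which counts as about the same. The substituted carbon at carbon path and the substituted carbon at oxygen path lie too close to name a winner.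

By bond order is meant the Wiberg bond order in the IAO basis, at B3LYP-D3(BJ)/def2-SVP. With that measure in hand, the next question is how far the forming bonds have come at the two saddle points. The mean share of their change in bond order that the two forming bonds have made at the transition state of the substituted carbon at carbon path, 33%, and that at the transition state of the substituted carbon at oxygen path, 33%, are about the same. The transition state is early in both paths.

A separate question is how evenly the two forming bonds share that progress on each path. The synchronicity at the transition state of the substituted carbon at oxygen path, 0.91, is smaller than that at the transition state of the substituted carbon at carbon path, 0.99. At the transition state of the substituted carbon at carbon path, O4-C6 and C1-C5 are about equally far along.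

What remains on the product side is the energy of each full reaction. The reaction energy in electronic energy between the separate, relaxed molecules of the two sides at ωB97M-V/def2-TZVP//B3LYP-D3(BJ)/def2-SVP in the gas phase on the substituted carbon at carbon path, -48.6 kcal/mol, and that on the substituted carbon at oxygen path, -48.6 kcal/mol, are about the same.

One further comparison concerns the same two saddle points: the barrier in electronic energy above the separated molecules at B3LYP-D3(BJ)/def2-SVP in the gas phase on the substituted carbon at carbon path, 7.7 kcal/mol, is lower than that on the substituted carbon at oxygen path, 9.3 kcal/mol.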